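Which bonds have to be made and which broken, label by label, can be read off the reaction as drawn: `FC(F)(F)[C:7]([CH:4]=[C:6]=[O:9])=[O:3].FC(F)C[CH:10]=[O:2]>>FC(F)C[C@H:10]1[O:3][C:7](C(F)(F)F)=[CH:4][C:6](=[O:9])[O:2]1`.

As drawn, from left to right, this step is a [4+2] cycloaddition of an alpha-oxoketene with a carbonyl compound to a 1,3-dioxin-4-one.

The bonds to make are O3-C10 and C6-O2, and each joins an oxygen of one molecule to a carbon of the other. One reactant, `[O:9]=[C:6]=[CH:4][C:7](=[O:3])C(F)(F)F`, is a ketene, with C6 as its ketene carbon and a trifluoroacetyl group on C4; the carbonyl of that group is C7 and O3. The other reactant, `[O:2]=[CH:10]CC(F)F`, is an aldehyde, with C10 as its carbonyl carbon and O2 as its carbonyl oxygen. A chain of one methylene and one difluoromethyl group stands on C10, next to a single hydrogen. The product, `[O:9]=[C:6]1[CH:4]=[C:7](C(F)(F)F)[O:3][C@H:10](CC(F)F)[O:2]1`, is one molecule with a six-membered ring made of O3, C7, C4, C6, O2 and C10.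

No bond between two atoms is lost outright on the way across; what goes is one bond out of each of three double bonds. C10-O2 drops to a single bond. O3-C7 drops to a single bond. C4-C6 drops to a single bond, and C7-C4 rises to a double bond. In the product C10 is a stereocentre, drawn as one configuration, with O2 and O3 both on it. The trifluoromethyl group stands on C7, one end of the new double bond, and C4, the other end, bears one hydrogen. C6 is now the carbonyl carbon of an ester, with O9 as its carbonyl oxygen.

The class is one in which two molecules become one; for both reaction energies the reactant side's energy is taken off the product side's: a difference between the separate, relaxed molecules of the two sides; the level is B3LYP-D3(BJ)/def2-SVP in the gas phase, for geometries and harmonic frequencies too. The correction of this step is +5.3 kcal/mol: its reaction energy is -33.5 kcal/mol in electronic energy and -28.2 kcal/mol with zero-point energy. Zero-point energy is what vibrations hold even at absolute zero; where two molecules join, part of their translation and rotation turns into new vibrations, which add to the product side's zero-point energy. Taking every class together, over 22,029 computed steps in which two molecules become one, none larger than 28 non-hydrogen atoms, around a median of +4.5 kcal/mol, four in five of the corrections lie from +3.4 kcal/mol to +5.6 kcal/mol; where no class is known, add 4.5 kcal/mol to the electronic reaction energy and keep a margin of 1.1 kcal/mol. That count is mostly of cycloadditions, though, and a whole class of any kind can lie outside its margin. In this class by itself 473 steps are counted: a median correction of +5.1 kcal/mol, with four in five from +4.4 kcal/mol to +6.4 kcal/mol; this step's own correction lies inside that range. With the class known, add 5.1 kcal/mol to a further step's electronic reaction energy to get the one with zero-point energy, with a margin of 1.3 kcal/mol, that range's farthest reach from its median; it is the correction's spread that the margin measures: how accurate the reaction energy is at this level is another matter. For this step the count of molecules alone leads to -29.0 kcal/mol, the calculation to -28.2 kcal/mol: a gap of 0.8 kcal/mol, inside the count's margin of 1.1 kcal/mol. The class's rule, worked likewise: -33.5 kcal/mol plus 5.1 kcal/mol gives -28.4 kcal/mol, 0.2 kcal/mol from the computed -28.2 kcal/mol, inside the class's margin of 1.3 kcal/mol; of the two the class's rule lands nearer.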